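On seeing the structures, the forecaster thought of a loss of dihydrogen across three atoms. The starting molecule is `CNNN`, and with labels the step is written `N[NH:9][NH:3][CH3:5]>>N/[N:9]=[NH+:3]\[CH2-:5].[H][H]`. What can be read off the drawing alone? C5-H5 breaks, N9-H9 breaks, and H5-H9 forms, while N3 sits between C5 and N9. The five reacting atoms C5, H5, H9, N9 and N3 make up the ring of the transition state. The product `[CH2-:5]/[NH+:3]=[N:9]\N` is drawn with a positive formal charge on N3 and a negative one on C5, next to `[H][H]`.

How high would the climb be? The forecaster reasoned that the new bond between the two hydrogens could not pay for two sigma bonds stretched at once. It reasoned that separated charges on neighbouring atoms would add a further penalty. The forecaster thought that the amino group on N9 would give some relief, and it mistakenly thought that the methylene end would have nowhere to spread its negative charge, which is in fact shared with N9 by resonance. A costly barrier was therefore expected.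

How stretched would the two breaking bonds be? The forecaster argued that the bond from nitrogen to hydrogen would give way more readily than the bond from carbon to hydrogen. It expected C5-H5 to be stretched further than N9-H9 at the saddle point. Where on the path would that point lie? The forecaster held that so destabilized a product should pull the transition state toward itself.

Now the geometry has to be known. At the start the calculation gives a C5-H5 distance of 1.12 Å at the reactant end of the path and an N9-H9 distance of 1.03 Å. At the saddle point it gives 0.96 Å for H5-H9 and 1.67 Å for C5-H5 and 1.52 Å for N9-H9 at the transition state, and the hydrogen molecule ends with an H5-H9 distance of 0.76 Å at the product end of the path. The saddle point has a single imaginary frequency of 1181i cm-1.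

How far has each bond gone? A convention is needed to answer that: charges are IAO charges and bond orders are Wiberg bond orders in the IAO basis, at B3LYP-D3(BJ)/def2-SVP. By that measure the calculation finds that C5-H5 has made 61% of its change in bond order at the transition state, and that N9-H9 has made 59% of its change in bond order. For the new bond, H5-H9 has made 56% of its change in bond order. As for the course of the path, the path runs in one stage, and along the path C5-H5 and N9-H9 change together.

What does the climb cost? Here an energy convention is needed: what follows is electronic energy at M06-2X/def2-TZVP on geometries from B3LYP-D3(BJ)/def2-SVP in the gas phase wherever nothing else is named, with each barrier counted from the minimum at the reactant end of the path. The calculation gives a 65.5 kcal/mol barrier in electronic energy above the minimum at the reactant end of the path at M06-2X/def2-TZVP//B3LYP-D3(BJ)/def2-SVP in the gas phase. For the whole step it gives a reaction energy of 37.3 kcal/mol in electronic energy between the minima at the two ends of the path at M06-2X/def2-TZVP//B3LYP-D3(BJ)/def2-SVP in the gas phase.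

Now the verdicts, item by item. On the climb: the blind forecast of 95.0 kcal/mol for the barrier in electronic energy above the minimum at the reactant end of the path at M06-2X/def2-TZVP//B3LYP-D3(BJ)/def2-SVP in the gas phase came out 29.5 kcal/mol too high. On the bond from carbon to hydrogen: the blind forecast of 1.55 Å for C5-H5 at the transition state came out 0.12 Å too short, which counts as a hit. On the bond from nitrogen to hydrogen: the forecast of 1.40 Å for N9-H9 came out 0.12 Å too short, which counts as a hit. On the place of the saddle point along the path: the blind forecast that the transition state would be late does not hold: the transition state is central.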